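`CC(=O)N(C)[C:4]1=[C:2](C(F)(F)F)[N:1](C)[C:9](=[O:5])[C:6]1=O>>CC(=O)N(C)[C:4](/[C:2](C(F)(F)F)=[N:1]/C)=[C:6]=O.[C-:9]#[O+:5]`

`CC(=O)OC[C:4]1=[C:2](C(F)(F)F)[N:1](C)[C:9](=[O:5])[C:6]1=O>>CC(=O)OC[C:4](/[C:2](C(F)(F)F)=[N:1]/C)=[C:6]=O.[C-:9]#[O+:5]`

The pair shown is made of two reactions of a single class: from left to right as drawn, a loss of carbon monoxide from a pyrrole-2,3-dione to an imidoylketene each time.

The acetyl(methyl)amino member and the acetoxymethyl member share one five-membered ring on the left-hand side, with a nitrogen bearing a methyl group, a carbon bearing a trifluoromethyl group and two adjacent carbonyl carbons. In ring order its atoms are N1, C2, C4, C6 and C9; C4-C2 is drawn as a double bond, C9 carries O5, and C9 is bonded to both N1 and C6. The right-hand side of each member holds two molecules: an open-chain imidoylketene and carbon monoxide, which consists of C9 and O5. Two bonds break, N1-C9 and C9-C6, and the ring is gone with them. No bond appears between atoms that were unconnected on the left. In the imidoylketene, N1-C2 rises to a double bond, C6-C4 rises to a double bond, and C4-C2 drops to a single bond. In carbon monoxide, C9-O5 rises to a triple bond.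

The changed group stands on C4 on both sides, and C4 is itself an atom whose bonds change. In the acetyl(methyl)amino member, C4 carries the nitrogen of the acetyl(methyl)amino group; in the acetoxymethyl member, it carries the methylene carbon of the acetoxymethyl group. C4 stands next to C6, one end of C9-C6, and has no bond that breaks.

The same structures, those optimised in the gas phase, are used in both media; what is compared throughout is the electronic reaction energy at B3LYP-D3(BJ)/def2-SVP; both reaction energies are defined alike: the difference between the separate, relaxed molecules of the two sides, with the left-hand side subtracted; lower means more negative or less positive, and a lower member is named only where the two differ by more than 1.0 kcal/mol.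

In the gas phase the reaction energy of the acetyl(methyl)amino member is 39.7 kcal/mol and that of the acetoxymethyl member 37.8 kcal/mol: the acetoxymethyl member is lower in reaction energy by 1.9 kcal/mol.

In a conductor-like polarizable continuum model of acetonitrile the acetyl(methyl)amino member shows a reaction energy of 42.7 kcal/mol, the acetoxymethyl member one of 40.8 kcal/mol; the acetoxymethyl member's reaction energy is the lower of the two, by 1.9 kcal/mol.

The acetoxymethyl member's reaction energy less the acetyl(methyl)amino member's equals the energy of an exchange on paper, in which the acetoxymethyl member's reaction runs forwards and the acetyl(methyl)amino member's backwards.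

Putting the conductor-like model of acetonitrile in place of the gas phase shifts the acetyl(methyl)amino member's reaction energy by +3.0 kcal/mol and the acetoxymethyl member's by +3.0 kcal/mol: the difference stays at -1.9 kcal/mol, the same to the tenth.

The count for this class covers 202 pairs built from 139 reactions: a reaction energy shifts by 4.5 kcal/mol in the median, a difference by 0.7 kcal/mol (sizes only); eight in ten differences change by 1.6 kcal/mol at most; 150 pairs can be ranked in the gas phase, and in the conductor-like model of acetonitrile the ranking is unchanged in 135, reversed in none and lost, as too close, in 15; this pair is part of that count.

Given a further pair from this class, the difference in the gas phase serves as the estimate in the conductor-like model of acetonitrile, to within 1.6 kcal/mol eight times out of ten; the lower member stays the lower in 135 of 150 pairs that can be ranked; the 0.7 kcal/mol of a difference compares with 4.5 kcal/mol for a reaction energy on its own: at least double; the counts compare one setting with the other and give no verdict on the continuum model.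

The rule holds exactly here: the difference is the same to the tenth at both settings; and the acetoxymethyl member keeps the lower reaction energy from the gas phase to the conductor-like model of acetonitrile.

How often such an estimate holds was counted on some computed cases of the class; for further cases it may hold less often.

B3LYP-D3(BJ)/def2-SVP puts the gas-phase reaction energies too high: on the same geometries ωB97M-V/def2-TZVP gives +30.1 kcal/mol for the acetyl(methyl)amino member and +27.6 kcal/mol for the acetoxymethyl member.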